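Student: What would someone seeing only the structures say about how `C=CCOC(C)N` falls apart into `[H]/N=C\C` and `CC1CO1`, and how close would that come?

The forecaster thought at once of a cyclic rearrangement in which all four bonds would change in a single event. Let me set out what the drawing itself tells us. The labelled reaction is `C[CH:6]([O:4]C[CH:5]=[CH2:1])[NH2:9]>>[H]/[N:9]=[CH:6]\C.C1[O:4][CH:5]1[CH3:1]`. The hydrogen H9 sits on the nitrogen N9. The bond H9-N9 breaks and the bond C1-H9 forms at the terminal carbon of the alkene. The bond O4-C6 breaks, and C5-O4 forms, which closes a ring of three atoms. Meanwhile C6-N9 rises to a double bond and C5-C1 drops to a single bond. The six atoms H9, N9, C6, O4, C5 and C1 make up the ring of the transition state.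

Now the reasoning toward the guesses. The forecaster reasoned that the lone pair on nitrogen should weaken the ether bond at C6 somewhat, and that the methyl group there should steady a developing positive character. Against this, the forecaster argued that the bond from nitrogen to hydrogen would be hard to give up toward a plain alkene carbon. It reasoned further that the cost of making a small ring should already be felt at the saddle point. From these points the forecaster concluded that the barrier should be high. The forecaster judged the products to be the costlier side of the equation, so it expected a late transition state. For the travelling hydrogen it expected a place roughly midway between its two partners, and it guessed that the hydrogen would stand slightly closer to C1 than to N9.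

Let us turn to the geometry at the saddle point. The calculation gives C1-H9 at 1.40 Å and C5-O4 at 1.98 Å and H9-N9 at 1.29 Å and O4-C6 at 2.38 Å at the transition state. The hydrogen stands closer to N9, so the guess that it would stand slightly closer to C1 does not hold. For scale, the starting molecule has H9-N9 measuring 1.02 Å at the reactant end of the path and O4-C6 measuring 1.44 Å. The mode that carries the molecule over the top has a single imaginary frequency of 1374i cm-1. As for what moves in it, of the stretching of the four forming and breaking bonds in the imaginary mode, C1-H9 makes up 53%, and of the stretching of the four forming and breaking bonds in the imaginary mode, H9-N9 makes up 47%.

How far has each bond come? A word on the measure used: the charges are IAO charges and the bond orders are of Wiberg's kind, in the IAO basis. By that measure O4-C6 stands at 85% of its change in bond order at the transition state, while H9-N9 stands at 51% of its change in bond order. For the two new bonds, C1-H9 stands at 44% of its change in bond order, and C5-O4 stands at 44% of its change in bond order. Over the whole set, on average the four forming and breaking bonds stand at 56% of their change in bond order. On the sequence, along the path O4-C6 changes before H9-N9, and along the path H9-N9 and C1-H9 change together. The charges speak to the oxygen that is set free: the calculation gives O4 with a charge of -0.42 e at the reactant end of the path and O4 with a charge of -0.61 e at the transition state.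

Now we need the height of the climb, and with it a convention: barriers are counted from the minimum at the reactant end of the path; unless something else is named they are given in electronic energy, in the gas phase, at B3LYP-D3(BJ)/def2-SVP. The calculation gives a barrier of 63.7 kcal/mol in electronic energy above the minimum at the reactant end of the path at B3LYP-D3(BJ)/def2-SVP in the gas phase. The other end of the path lies at a reaction energy of 22.0 kcal/mol in electronic energy between the minima at the two ends of the path at B3LYP-D3(BJ)/def2-SVP in the gas phase. Two further methods were applied to the same structure, and on this one geometry the barrier in electronic energy above the minimum at the reactant end of the path in the gas phase comes to 73.8 kcal/mol at M06-2X/def2-TZVP, 71.1 kcal/mol at ωB97M-V/def2-TZVP and 63.7 kcal/mol at B3LYP-D3(BJ)/def2-SVP.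

That leaves the verdicts, item by item. On the new bond to carbon: the blind forecast of 1.38 Å for C1-H9 at the transition state came out 0.02 Å too short, which counts as a hit. On the bond that nitrogen gives up: the forecast of 1.36 Å for H9-N9 came out 0.07 Å too long, which counts as a hit. On the position of the saddle point: the blind forecast that the transition state would be late does not hold: the transition state is central. On the height: the blind forecast of 53.0 kcal/mol for the barrier in electronic energy above the minimum at the reactant end of the path at B3LYP-D3(BJ)/def2-SVP in the gas phase came out 10.7 kcal/mol too low.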